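The question is what barrier the step `C/[C:4](O)=[C:1](/N)N/[CH:2]=[CH:5]/O>>C[C:4]1(O)[C:1]2(N)N[CH:2]2[CH:5]1O` has in two kinds of calculation on one set of geometries, and where it stands among the steps classed with it.

The steps classed with this one are steps that start from one molecule, taken from a public data set and computed anew; they share one pattern of bonds with it: two carbon-carbon bonds form and two carbon-carbon double bonds become single bonds. The class takes in which changing bonds share an atom and leaves out all else in a structure; in size the members go up to 9 non-hydrogen atoms.

C4 carries a methyl group and a hydroxyl group, and its double-bond partner C1 carries an amino group and the nitrogen that links it to C2. C2 carries one hydrogen and that linking nitrogen, and its double-bond partner C5 carries one hydrogen and a hydroxyl group. The reactant is an open chain in which the double bonds C1-C4 and C5-C2 stand on either side of the linking nitrogen, which bears one hydrogen. C1-C2 forms between the two carbons that bear the linking nitrogen, and C4-C5 forms between the two carbons that bear the chain's hydroxyl groups. C1-C4 drops to a single bond, and C5-C2 drops to a single bond. The product is bicyclic: a four-membered carbon ring of C1, C2, C5 and C4 shares the new C1-C2 bond with a three-membered ring closed by the linking nitrogen. All four reacting carbons now have four single bonds: C1 and C4 bear no hydrogen, C2 and C5 bear one each.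

The geometries come from B3LYP-D3(BJ)/def2-SVP; the barriers, electronic energies in the gas phase, count from the minimum at the reactant end of the path. The barrier of this step: 54.3 kcal/mol at B3LYP/def2-SVP; 52.7 kcal/mol at B3LYP-D3(BJ)/def2-SVP; the move, -1.6 kcal/mol. For that change the class's median is -0.3 kcal/mol over 53 steps computed alike; eight of ten lie between -1.6 kcal/mol and +0.1 kcal/mol; this step lies at the lower edge of that span. A small median move, -0.3 kcal/mol: the allowance is what to mind; what carries over to a next step computed alike is the barrier at B3LYP/def2-SVP plus the class's median, with an allowance of 1.3 kcal/mol, as an estimate of the barrier at B3LYP-D3(BJ)/def2-SVP: the sum lay that near in eight of ten or more of the steps counted. If nothing is added, this step's barrier at B3LYP/def2-SVP is 1.6 kcal/mol off the one at B3LYP-D3(BJ)/def2-SVP; the class's median added gives a sum of 54.0 kcal/mol, 1.3 kcal/mol away: within the allowance. This step belongs to the 53 steps counted.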